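What has to be known first is what stands on the page: `N1C(c2c(=O)n(CCC(C)C)c3c(scc3)c2O)=NS(c2c1[cH:1][cH:8][c:4](c2)OCC(N)=O)(=O)=O.[CH3:6]>>[C@@H:8]1([CH3:6])[CH:1]C2NC(=NS(C=2C=[C:4]1OCC(N)=O)(=O)=O)c1c(=O)n(c2c(scc2)c1O)CCC(C)C`.

The forecaster thought that C8 would turn from a planar ring carbon into a tetrahedral one. What would that cost? The forecaster reasoned that the step would give up aromatic stabilisation, and it reasoned that the new carbon-carbon sigma bond should repay that cost. It concluded that the transition state should be early.

Where would the unpaired electron go? The forecaster expected it mainly on C1, C4 and the ring carbon para to C8. It reasoned that the alkoxy oxygen on C4 should stabilise the developing radical through its lone pair. It also expected the sulfonyl group para to the attack site to delocalise spin and withdraw charge. The forecaster judged the methyl radical slightly nucleophilic, so it expected the sulfonyl-substituted ring to help somewhat. It thought that the donor oxygen and the ring nitrogen would partly offset this help. The forecaster inferred that these groups should bring the barrier slightly below that for methyl addition to plain benzene. An early transition state should leave C8-C6 long, and the forecaster expected the small substituent effects to shift that length very little.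

The drawing shows an attack of a small carbon radical on a carbon of a six-membered aromatic ring.

What kind of number can answer these questions?

The source of both energies and geometries is a neural network potential named OrbMol v2.

Barriers start from the separated molecules, as gas-phase electronic energy.

How high is the climb? This addition has a barrier that comes to 7.6 kcal/mol; the blind forecast of 7.5 kcal/mol for the barrier lies 0.1 kcal/mol under the calculated value. One starting conformer lies behind the barrier.

What separates the two sides? This step has a reaction energy that comes to -17.6 kcal/mol between the separated, relaxed molecules of the two sides.

Now the structures again. In the product C8 bears C6 and one hydrogen, C1 is drawn as the radical carbon, and C8-C1 and C4-C8 drop to single bonds. What do the lengths say about those two ring bonds? The ring shows C8-C1 of length 1.38 Å at the reactant end, then C8-C1 measuring 1.41 Å at the saddle point and C8-C1 measuring 1.50 Å at the end of the path. On the other side of C8 the values are C4-C8 measuring 1.39 Å at the path's start, then C4-C8 measuring 1.42 Å at the saddle and C4-C8 measuring 1.50 Å at the path's end.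

That leaves the new bond itself. The product has C8-C6 measuring 1.55 Å at the end of the path. And the saddle point? It has C8-C6 measuring 2.21 Å in the transition state; the forecast of 2.30 Å for C8-C6 is 0.09 Å longer than the calculated value. The potential imitates ωB97M-V in def2-TZVPD. The energy of the separated reactants was raised by four tenths of a kcal/mol, a correction fitted to DFT on similar steps.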